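`[H]/[N:4]=[C:9](/N)[C:3](C)(N)[OH:7]`

Let us draw the ring in which the bonds change: at the saddle point the reacting atoms C3, N4, C9 and O7 form a ring of four atoms. We start from `[H]/[N:4]=[C:9](/N)[C:3](C)(N)[OH:7]`. In it, C9 carries an amino group and a double bond to N4, and it is joined to C3. C3 holds a methyl group, an amino group and the hydroxyl oxygen O7.

Now we read across to `C[C:3]1(N)[NH:4][C:9]1(N)[OH:7]`. The hydroxyl group has moved over to the neighbouring carbon: C3-O7 breaks and C9-O7 forms. In the same step C3-N4 forms, and C9-N4 drops to a single bond. N4, C3 and C9 are then all joined to one another, so the product holds a ring of three atoms, with O7 now on C9.

That is what the drawings tell us. They are silent on the energy, and a word on conventions comes before any value goes on the board: unless something else is named, an energy here is an electronic energy at B3LYP-D3(BJ)/def2-SVP in the gas phase, and a barrier is counted from the minimum at the reactant end of the path. The saddle point and the minima on both sides of it were optimised at B3LYP-D3(BJ)/def2-SVP, and every other level is a single point on those structures.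

How high is the climb for this hydroxyl shift with ring closure? For that the calculation gives a barrier of 56.7 kcal/mol in electronic energy above the minimum at the reactant end of the path at B3LYP-D3(BJ)/def2-SVP in the gas phase. Where does the path end? At the product side we find a reaction energy of 22.2 kcal/mol in electronic energy between the minima at the two ends of the path at B3LYP-D3(BJ)/def2-SVP in the gas phase.

What happens to these values when the level changes? We stay with the same functional and take the dispersion term away. The calculation then gives a barrier of 56.6 kcal/mol in electronic energy above the minimum at the reactant end of the path at B3LYP/def2-SVP//B3LYP-D3(BJ)/def2-SVP in the gas phase, and beside it stands a reaction energy of 21.5 kcal/mol in electronic energy between the minima at the two ends of the path at B3LYP/def2-SVP//B3LYP-D3(BJ)/def2-SVP in the gas phase. For the barrier, at B3LYP-D3(BJ)/def2-SVP, in electronic energy, the D3(BJ) dispersion term moves the barrier, counted from the minimum at the reactant end of the path, by 0.1 kcal/mol, which counts as about the same.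

Next we change both functional and basis set. Here the calculation gives a barrier of 57.0 kcal/mol in electronic energy above the minimum at the reactant end of the path at ωB97M-V/def2-TZVP//B3LYP-D3(BJ)/def2-SVP in the gas phase, and for the two ends of the path it gives a reaction energy of 21.1 kcal/mol in electronic energy between the minima at the two ends of the path at ωB97M-V/def2-TZVP//B3LYP-D3(BJ)/def2-SVP in the gas phase. How does that barrier stand against the one from the geometry's own level? We write it under the others: going from B3LYP-D3(BJ)/def2-SVP to ωB97M-V/def2-TZVP//B3LYP-D3(BJ)/def2-SVP, in electronic energy in the gas phase, moves the barrier, counted from the minimum at the reactant end of the path, by 0.3 kcal/mol, which counts as about the same.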